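In `C/[C:7](=[CH:3]/[C:6](c1ncco1)=[O:1])[O:4][SiH:8](C)C>>C[C:7](/[CH:3]=[C:6](/c1ncco1)[O:1][SiH:8](C)C)=[O:4]`, the bond to make is O1-Si8 and the bond to break is O4-Si8. As drawn, from left to right, this step is a 1,5-shift of a silyl group between the two oxygens of a silyl enol ether of a 1,3-dicarbonyl compound.

Start with the reactant. Its backbone runs from a methyl group through C7 and C3 to C6, and an oxazole ring stands at the other end. C7 carries that methyl group, is joined to C3 by a double bond, and holds O4 by a single bond. O4 is bonded to Si8, so the silicon stands on the enol oxygen. C3 carries one hydrogen and links C7 to C6. C6 is a ketone carbon: it has a double bond to O1 and a single bond to the oxazole ring. That ring has five atoms, one nitrogen and one oxygen among them, and it is attached to C6 through the ring carbon that lies between those two heteroatoms. Si8 carries one hydrogen and two methyl groups, and all three stay on the silicon through the step. O1 starts as a carbonyl oxygen with nothing on it but C6.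

As the silicon changes oxygens, the double bonds of the backbone change places. C7-O4 rises to a double bond and C3-C7 drops to a single bond. C6-C3 rises to a double bond and O1-C6 drops to a single bond. What is new in the product is a methyl ketone at C7, with O4 as its carbonyl oxygen, and a silyl enol ether at C6, where O1 now bears Si8 and C6 still bears the oxazole ring.

Both barriers are electronic energies in the gas phase, counted from the reactant at its lowest located minimum, on geometries from B3LYP-D3(BJ)/def2-SVP. 8.0 kcal/mol at B3LYP-D3(BJ)/def2-SVP, 7.9 kcal/mol at ωB97M-V/def2-TZVP: this step's barrier moves by -0.1 kcal/mol between the two. Its class, 96 steps computed alike, has a median of +0.1 kcal/mol for that change, with eight of ten from -0.4 kcal/mol to +0.6 kcal/mol: this step lies inside that span. Between B3LYP-D3(BJ)/def2-SVP and ωB97M-V/def2-TZVP the class's median move is small, +0.1 kcal/mol: on a next step of this class computed alike it is the allowance that counts: 0.5 kcal/mol around the barrier at B3LYP-D3(BJ)/def2-SVP with the median added, as in eight of ten or more of these steps. On this step itself 8.0 kcal/mol with the median added gives 8.1 kcal/mol, 0.2 kcal/mol from the 7.9 kcal/mol at ωB97M-V/def2-TZVP: within that allowance; taken as it is, the barrier at B3LYP-D3(BJ)/def2-SVP misses that at ωB97M-V/def2-TZVP by 0.1 kcal/mol; this step is itself among the 96 steps counted.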